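Bonds first: in `COC(=O)[N-:3][N+:7](C)=[CH2:8].c1cc([C:5]#[CH:4])ccn1>>COC(=O)[N:3]1[N:7](C)[CH2:8][CH:4]=[C:5]1c1ccncc1`, two new bonds form and no bond is lost outright. The left-hand partner is an open chain of three reacting atoms, neutral overall, with a negative charge on N3 and a positive charge on N7. N3 carries a methoxycarbonyl group. N7 carries a methyl group and is double-bonded to C8, a methylene end. The right-hand partner is a pyridine with a terminal alkyne on the ring carbon opposite the ring nitrogen. C4 is the alkyne end and bears one hydrogen, and C5 is the alkyne carbon joined to the pyridine ring. At one end of the chain, C8 joins C4: C8-C4 forms, and C8-N7 drops to a single bond. At the other end, N3 joins C5: N3-C5 forms, and C4-C5 drops to a double bond. The charges on N3 and N7 are gone. The product is a neutral molecule with a new five-membered ring that holds both nitrogens side by side. C8 is now a ring methylene, C4 a ring carbon with one hydrogen, and C5 a ring carbon with the pyridine on it.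

This reaction's class has a card (the numbers of one class's reactions, counted together), which rests on 42 reactions of our own computing; each is, as drawn, a 1,3-dipolar cycloaddition of an azomethine imine to an alkyne; all of them pair an azomethine imine with a terminal alkyne; the card takes, of each reaction, the path that bonds the substituted carbon of the alkyne to the nitrogen end of the dipole. At ωB97M-V/def2-TZVP//B3LYP-D3(BJ)/def2-SVP in the gas phase, all energies are electronic; a barrier counts from the separated molecules. With 9.9 kcal/mol as their median, eight of ten of the card's barriers fall between 4.4 kcal/mol and 13.3 kcal/mol. On its own members, one left out at a time, the card's estimate errs by 2.7 kcal/mol on the mean and stays within two kcal/mol for 43% of them. The estimate for this reaction is 10.0 kcal/mol: the median of the members beside it. The barrier that the calculation finds for this reaction is 5.6 kcal/mol. Among the card's barriers this one lies inside the span that holds eight of ten. The estimate came out 4.4 kcal/mol too high, a miss larger than the card's mean error of 2.7 kcal/mol. At the saddle point, for C8-C4 eight of ten of the card's reactions have 2.05 Å to 2.28 Å, the card estimates 2.15 Å, and the calculation gives 2.16 Å; for N3-C5 eight of ten of the card's reactions have 2.39 Å to 2.62 Å, the card estimates 2.50 Å, and the calculation gives 2.52 Å.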